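`C[C@@:9]1(C2CC2)[CH:5]=[CH:6][C:2]1=O`

Let us begin at the board with what the drawing gives us. The reactant is a four-membered ring. C9 carries a methyl group and a cyclopropyl group, and its ring neighbours are C5 and the carbonyl carbon C2. C5 and C6 share the ring double bond, and C6 is joined to C2. Here is the step as drawn: `C[C@@:9]1(C2CC2)[CH:5]=[CH:6][C:2]1=O>>C/[C:9](C1CC1)=[CH:5]/[CH:6]=[C:2]=O`. As drawn, from left to right, this step is an electrocyclic ring opening of a cyclobutenone to a vinylketene.

We can read the bond changes straight off the two structures. C2-C9 breaks, C2-C6 rises to a double bond, C5-C9 rises to a double bond, and C6-C5 drops to a single bond. What we cannot read off is the height of the saddle point between these two ends. How high is it? And when somebody quotes "the barrier" of this one saddle point, which number do they mean?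

We fix our convention now: unless something else is named, an energy here is an electronic energy at ωB97M-V/def2-TZVP on geometries from B3LYP-D3(BJ)/def2-SVP in the gas phase and a barrier is counted from the reactant at its lowest located minimum. On that footing the calculation finds a 31.0 kcal/mol barrier at ωB97M-V/def2-TZVP//B3LYP-D3(BJ)/def2-SVP in the gas phase, in electronic energy, above the reactant at its lowest located minimum.

Now we walk along the kinds of energy, one at a time. With zero-point energy counted in, we write down a 29.1 kcal/mol barrier at ωB97M-V/def2-TZVP//B3LYP-D3(BJ)/def2-SVP in the gas phase, in electronic energy with zero-point energy, above the reactant at its lowest located minimum. Enthalpy brings us to a 29.2 kcal/mol barrier at ωB97M-V/def2-TZVP//B3LYP-D3(BJ)/def2-SVP in the gas phase, in enthalpy, above the reactant at its lowest located minimum. Next on the board comes free energy, with a 28.6 kcal/mol barrier at ωB97M-V/def2-TZVP//B3LYP-D3(BJ)/def2-SVP in the gas phase, in free energy (harmonic, 1 atm), above the reactant at its lowest located minimum. Beside these, the barrier, counted from the reactant at its lowest located minimum, falls by 2.4 kcal/mol when free energy (harmonic, 1 atm) takes the place of electronic energy at B3LYP-D3(BJ)/def2-SVP in the gas phase.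

What about the soft vibrations? In the treatment of low modes after Grimme, each vibration's entropy lies between that of a harmonic oscillator and that of a free rotor, the softer the vibration the closer to the rotor, while zero-point energy and enthalpy stay harmonic. That treatment gives us a 28.7 kcal/mol barrier at ωB97M-V/def2-TZVP//B3LYP-D3(BJ)/def2-SVP in the gas phase, in free energy (low modes after Grimme, 1 atm), above the reactant at its lowest located minimum.

The standard state is the last thing we vary. Harmonic free energy now stands at a 28.6 kcal/mol barrier at ωB97M-V/def2-TZVP//B3LYP-D3(BJ)/def2-SVP in the gas phase, in free energy (harmonic, 1 M), above the reactant at its lowest located minimum. With the low modes treated as above, we write a 28.7 kcal/mol barrier at ωB97M-V/def2-TZVP//B3LYP-D3(BJ)/def2-SVP in the gas phase, in free energy (low modes after Grimme, 1 M), above the reactant at its lowest located minimum.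

Where does the step lead? The step has a -3.0 kcal/mol reaction energy at ωB97M-V/def2-TZVP//B3LYP-D3(BJ)/def2-SVP in the gas phase, in electronic energy, between the minima at the two ends of the path. The calculation also has a -6.7 kcal/mol reaction energy at B3LYP-D3(BJ)/def2-SVP in the gas phase, in electronic energy, between the minima at the two ends of the path.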